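How far along its path does the saddle point of this step lie, and does the step go with its class?

Good question, and we can take it slowly, beginning with the groups that sit on the reacting atoms, all of which can be read off the drawing: `C[N+:6]([C-:4](C1CCC1)[CH:1]=[CH2:2])=[CH2:8]>>C[N:6]1[C:4](C2CCC2)=[CH:1][CH2:2][CH2:8]1`. As drawn, from left to right, this step is a 1,5-electrocyclisation of a C-vinyl azomethine ylide.

Take the reactant, `[CH2:2]=[CH:1][C-:4](C1CCC1)[N+:6](=[CH2:8])C`, atom by atom. N6 carries a methyl group and a formal positive charge. It is joined to C4 by a single bond and to C8 by a double bond. C8 is a methylene end, with two hydrogens and no other substituent. C4 carries the formal negative charge and has no hydrogen: it is bonded to N6, to C1 and to the cyclobutyl group. That cyclobutyl group is attached through one of its ring carbons, and its ring stands unchanged on both sides of the arrow. C1 has one hydrogen and a double bond to C2. C2 is a second methylene end, again with two hydrogens. So the substituents are the methyl group on the nitrogen and the cyclobutyl group on the carbon next to it, while C8 and C2 carry hydrogen alone.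

Now walk along the chain from C8 through N6, C4 and C1 to C2. Its two ends are the methylene carbons, so joining them closes a ring. The product, `CN1CCC=C1C1CCC1`, is a five-membered ring holding one nitrogen, and it has no formal charges.

Here is what changes, bond by bond. C8-C2 is the new bond that forms. C4-C1 rises to a double bond. N6-C8 drops to a single bond. C1-C2 drops to a single bond. No bond in this step breaks, and no hydrogen moves: C1 keeps its one hydrogen, and C2 and C8 keep two each.

In the product, N6 still carries its methyl group and now has three single bonds. C4 still carries the cyclobutyl group and is joined by the double bond to C1. C2 and C8 stand side by side as the two ring methylene groups.

Counted from the minimum at the reactant end of the path, the energies are electronic, at B3LYP-D3(BJ)/def2-SVP in the gas phase; how far a bond has come is measured by the share made of its change in Wiberg bond order from end to end of the path. 7.3 kcal/mol up to the saddle point, -44.2 kcal/mol from end to end of the path. At the saddle point C8-C2 measures 2.45 Å (bond order 0.43). The 95 steps of its class, computed alike, have a median of 31% for how far the forming bond has come at the saddle point, and eight of ten lie between 30% and 33%; here it is 31%: this step lies at that median. Cut in two at their median reaction energy, -40.9 kcal/mol, these steps stand so: the more downhill half has its saddle points at a median of 31%, the other half at 32%: within a point of each other: in this class the two halves do not part; this step is of the more downhill half. Three classes computed alike, in the order of their median reaction energies, each with that median and with the median of how far the bonds have come at its saddle points: this step's class, 95 steps: -40.9 kcal/mol, 31%; a four-electron ring opening of a 2H-oxete, 216 steps: -27.6 kcal/mol, 48%; a 1,3-dipolar cycloaddition of a diazo compound to a nitrile, 53 steps: -10.0 kcal/mol, 33%. A next step of this step's class has 2 points to allow for around the class's median: eight of ten or more of its steps keep within that.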